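The drawn step `CC(=O)c1ccc(/[CH:4]=[CH:9]/[C:7](C)=[N+:2]=[N-:6])cc1>>CC(=O)c1ccc([C@H:4]2[CH:9]=[C:7](C)[N:2]=[N:6]2)cc1` places a benzene ring on C4, beside one hydrogen, and that ring bears an acetyl group at the position opposite the point of attachment. C9 carries one hydrogen. C7 carries a methyl group and the diazo unit, in which N2 has a formal positive charge and N6, whose only neighbour is N2, has a formal negative charge. The chain of reacting atoms runs C4, C9, C7, N2, N6, so its two ends are C4 and N6. In the product C4-N6 forms, C4-C9 and C7-N2 drop to single bonds and C9-C7 rises to a double bond. The product holds a five-membered ring, and the acetylphenyl and methyl groups stand on it unchanged. As drawn, from left to right, this step is a 1,5-electrocyclisation of a vinyldiazo compound to a 3H-pyrazole.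

The saddle point and the minima on both sides were optimised at B3LYP-D3(BJ)/def2-SVP, and each other level below is a single point on those geometries. Throughout, the level is B3LYP-D3(BJ)/def2-SVP in the gas phase, the energies are given in electronic energy and a barrier is counted from the minimum at the reactant end of the path, unless something else is named. How high is the barrier to forming C4-N6? How far does that number differ from level to level, and what reaction energy goes with each level?

The geometry's own level comes first, with a barrier of 22.2 kcal/mol at B3LYP-D3(BJ)/def2-SVP in the gas phase, in electronic energy, above the minimum at the reactant end of the path. For the overall step the same calculation yields a reaction energy of -1.6 kcal/mol at B3LYP-D3(BJ)/def2-SVP in the gas phase, in electronic energy, between the minima at the two ends of the path. Taking the dispersion term away leaves a barrier of 23.2 kcal/mol at B3LYP/def2-SVP//B3LYP-D3(BJ)/def2-SVP in the gas phase, in electronic energy, above the minimum at the reactant end of the path. The overall step then stands at a reaction energy of -0.3 kcal/mol at B3LYP/def2-SVP//B3LYP-D3(BJ)/def2-SVP in the gas phase, in electronic energy, between the minima at the two ends of the path. What does the dispersion term amount to on this barrier? At B3LYP-D3(BJ)/def2-SVP, in electronic energy, the D3(BJ) dispersion term moves the barrier, counted from the minimum at the reactant end of the path, by 1.0 kcal/mol: the two values count as about the same.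

The next single point changes the basis set and brings a barrier of 21.2 kcal/mol at B3LYP/6-31G(d)//B3LYP-D3(BJ)/def2-SVP in the gas phase, in electronic energy, above the minimum at the reactant end of the path. The overall step there comes to a reaction energy of -3.9 kcal/mol at B3LYP/6-31G(d)//B3LYP-D3(BJ)/def2-SVP in the gas phase, in electronic energy, between the minima at the two ends of the path. A second functional on that same basis set supplies a barrier of 24.3 kcal/mol at M06-2X/6-31G(d)//B3LYP-D3(BJ)/def2-SVP in the gas phase, in electronic energy, above the minimum at the reactant end of the path. Its figure for the overall step is a reaction energy of -10.1 kcal/mol at M06-2X/6-31G(d)//B3LYP-D3(BJ)/def2-SVP in the gas phase, in electronic energy, between the minima at the two ends of the path. Set against the geometry's own level, going from B3LYP-D3(BJ)/def2-SVP to M06-2X/6-31G(d)//B3LYP-D3(BJ)/def2-SVP, in electronic energy in the gas phase, raises the barrier, counted from the minimum at the reactant end of the path, by 2.1 kcal/mol.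

The last two single points share a third functional, with a dispersion term, and differ in basis set. On the basis set of the geometry's own level the calculation has a barrier of 22.5 kcal/mol at PBE0-D3(BJ)/def2-SVP//B3LYP-D3(BJ)/def2-SVP in the gas phase, in electronic energy, above the minimum at the reactant end of the path. The overall step appears with a reaction energy of -6.1 kcal/mol at PBE0-D3(BJ)/def2-SVP//B3LYP-D3(BJ)/def2-SVP in the gas phase, in electronic energy, between the minima at the two ends of the path. Against the starting level, going from B3LYP-D3(BJ)/def2-SVP to PBE0-D3(BJ)/def2-SVP//B3LYP-D3(BJ)/def2-SVP, in electronic energy in the gas phase, moves the barrier, counted from the minimum at the reactant end of the path, by 0.3 kcal/mol: the two values count as about the same. The other basis set brings a barrier of 21.6 kcal/mol at PBE0-D3(BJ)/def2-TZVP//B3LYP-D3(BJ)/def2-SVP in the gas phase, in electronic energy, above the minimum at the reactant end of the path. For the overall step it brings a reaction energy of -7.6 kcal/mol at PBE0-D3(BJ)/def2-TZVP//B3LYP-D3(BJ)/def2-SVP in the gas phase, in electronic energy, between the minima at the two ends of the path. Against the starting level once again, going from B3LYP-D3(BJ)/def2-SVP to PBE0-D3(BJ)/def2-TZVP//B3LYP-D3(BJ)/def2-SVP, in electronic energy in the gas phase, moves the barrier, counted from the minimum at the reactant end of the path, by 0.6 kcal/mol: the two values count as about the same.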